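The sulfine `C[C:8](C)=[S+:9][O-:3]` has S9 at its centre, with a formal positive charge. S9 is joined by a double bond to C8 and by a single bond to O3, and O3 carries the formal negative charge. C8 bears two methyl groups, so it has no hydrogen. The alkyne `COCC[C:2]#[CH:6]` is terminal: C6 carries the hydrogen of the triple bond, and C2 carries a chain of two methylene groups that ends in a methoxy group. The product `COCC[C:2]1=[CH:6][O:3][S:9][C:8]1(C)C` holds a ring of five atoms. Going round it, C2 is joined to C6 by a double bond, C6 to O3, O3 to S9, S9 to C8, and C8 back to C2. The methyl groups stay on C8, the chain stays on C2, and the hydrogen stays on C6.

As drawn, from left to right, this step is a 1,3-dipolar cycloaddition of a sulfine (a thiocarbonyl oxide) to an alkyne.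

Two bonds form, C8-C2 and O3-C6. C8 and O3 are the two ends of the chain C8, S9, O3, and C2 and C6 are the two ends of the triple bond. C8-S9 drops to a single bond, and C2-C6, drawn triple on the left, is drawn double on the right. The formal charges on S9 and O3 are absent from the drawing of the product.

What follows is electronic energy at B3LYP-D3(BJ)/def2-SVP in the gas phase, with each barrier counted from the complex of the two partners, wherever nothing else is named. By bond order is meant the Wiberg bond order in the IAO basis, by charge the IAO charge. The atoms to look at on the climb are C8 and C2, and O3 and C6. At 26% of the stretch of the path in which the bonds change, the electronic energy at B3LYP-D3(BJ)/def2-SVP in the gas phase is 21.0 kcal/mol above the complex of the two partners, with C8-C2 at 2.42 Å (bond order 0.19), O3-C6 at 2.19 Å (0.21).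

Where on this path does the transition state lie? 38% of the stretch of the path in which the bonds change lies before the transition state. The saddle point comes with a barrier that comes to 22.6 kcal/mol in electronic energy above the complex of the two partners at B3LYP-D3(BJ)/def2-SVP in the gas phase. Beside it stands a barrier that comes to 29.9 kcal/mol in electronic energy above the complex of the two partners at ωB97M-V/def2-TZVP//B3LYP-D3(BJ)/def2-SVP in the gas phase. How far have the two forming bonds come at the transition state? At the transition state the two forming bonds stand, on average, at 31% of their change in bond order; under 40% counts as early and over 60% as late, so it is early; the per cent of the stretch measures something else, the place on the way.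

Do C8-C2 and O3-C6 change together, or does one run ahead of the other? Along the path C8-C2 and O3-C6 change together. C8-C2 reaches half of its change at 50% of the stretch of the path in which the bonds change, and O3-C6 reaches half of its change at 52% of that stretch. Along the path the bonds change in one stage.

Beyond the saddle point, the atoms to look at are again C8 with C2 and O3 with C6. At 98% of the stretch of the path in which the bonds change, the electronic energy at B3LYP-D3(BJ)/def2-SVP in the gas phase is 32.4 kcal/mol below the complex of the two partners, with C8-C2 at 1.65 Å (bond order 0.93), O3-C6 at 1.41 Å (1.02). The path goes on beyond the point at 98% of that stretch: the energy there is still 17.1 kcal/mol above the minimum at the product end of the path. The calculation gives a reaction energy that comes to -49.5 kcal/mol in electronic energy between the minima at the two ends of the path at B3LYP-D3(BJ)/def2-SVP in the gas phase. A basis as small as def2-SVP describes oxidised sulfur poorly. With the geometries unchanged, a better level, ωB97M-V/def2-TZVP, gives this step a reaction energy of -40.8 kcal/mol.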